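`Fc1c(F)c(F)c([N:2]=[N+:9]=[N-:6])c(F)c1F.C[C:7]([N+](=O)[O-])=[CH2:8]`

Notes on this azide and nitroalkene step, groups to begin with. N2 is the azide nitrogen that carries the aryl ring, a pentafluorophenyl group with fluorine on all five free ring carbons. From N2 the chain runs through N9 to the terminal N6, and as drawn N2 is double-bonded to N9 and N9 to N6, with a formal plus on N9 and a formal minus on N6. On the other partner C7 holds a methyl group and a nitro group, and C8 is a plain methylene end, double-bonded to C7. So one alkene carbon has two substituents and the other has nothing beyond its hydrogens.

Whole reaction, labels on the reacting atoms: `Fc1c(F)c(F)c([N:2]=[N+:9]=[N-:6])c(F)c1F.C[C:7]([N+](=O)[O-])=[CH2:8]>>C[C@@:7]1([N+](=O)[O-])[N:6]=[N:9][N:2](c2c(F)c(F)c(F)c(F)c2F)[CH2:8]1`.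

Reading across the arrow: the aryl-bearing N2 ends up on the methylene carbon C8, and the terminal N6 ends up on C7, the carbon with the methyl and nitro groups. N2-C8 forms and N6-C7 forms, both new bonds of the same step. The product therefore has a five-membered ring, running C7, N6, N9, N2, C8 and back to C7. In the product N6 and N9 are joined by a double bond, N9 and N2 by a single bond, and C7 and C8 by a single bond. The formal charges on the azide chain are gone, and N2 now has three single bonds, to N9, to C8 and to the aryl ring. The nitro group and the fluorinated ring stand as drawn on both sides of the arrow. C7 now has four different neighbours, the methyl group, the nitro group, N6 and C8, and the product is drawn with one configuration there. Every atom of both partners ends up in the one product. At the saddle point the reacting atoms form a ring of five atoms.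

Energies are electronic, at B3LYP-D3(BJ)/def2-SVP; the barrier is counted from the complex of the two partners; each number in a solvent rests on single points at the gas-phase geometries and is set against the gas phase; 0.5 kcal/mol or less counts as about the same. For this step the calculation finds a barrier of 18.8 kcal/mol in the gas phase. Acetonitrile lowers the barrier by 1.5 kcal/mol in the conductor-like model and lowers it by 2.5 kcal/mol in SMD. Toluene lowers the barrier by 0.8 kcal/mol in the conductor-like model and lowers it by 1.7 kcal/mol in SMD. Acetonitrile leaves the barrier 0.7 kcal/mol below where toluene leaves it, both in the conductor-like model. By charge is meant the IAO charge. The labelled atoms are the three azide nitrogens N2, N9 and N6 and the two alkene carbons C7 and C8: N2-C8 and N6-C7 form there, N2-N9 and C7-C8 drop to a single bond, while N6-N9 is drawn double on both sides. The labelled atoms bear 0.29 e less charge, whatever its sign, at the transition state than at the reactant end of the path. Of every 100 steps computed alike whose labelled atoms bear over 0.10 e less charge, signs aside, at the transition state, acetonitrile in the conductor-like model lowers the barrier in 31, leaves it about the same in 36 and raises it in 33: this step is one of the 31 with the lower barrier; in SMD acetonitrile lowers this step's barrier.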